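Bonds to make and break in `CCCC[N+:4]([B-:7](F)(F)[CH2:8][CH:5]=[CH2:3])=[CH2:2]>>CCCC[N:4]([B:7](F)F)[CH2:2][CH2:3][CH:5]=[CH2:8]`: C3-C2 has to form and C8-B7 has to break. The step drawn here, read from left to right, is a transfer of the allyl group from boron to the imine carbon within the adduct of an allylborane with an imine, over a ring of six, giving an aminoborane.

Reading the left side for my notes: N4 carries a butyl chain and B7, is double-bonded to C2 and has the formal plus charge. B7 has the formal minus charge, two fluorines and the allyl group, attached through C8. Inside that group C8 is singly bonded to C5, and C5 is double-bonded to C3. On the right side, C5-C8 rises to a double bond, C3-C5 drops to a single bond, and N4-C2 drops to a single bond. So the allyl group ends up attached through its other end: C3 sits on C2, and B7 stays on N4 with its two fluorines.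

Open points: how long are the two key bonds at the saddle point, how far has each come, and does charge pass between the two carbons that join? The reacting atoms form a ring of six at the transition state, running through C2, N4, B7, C8, C5 and C3, and its shape is a chair.

Start with geometry. The optimised saddle point has lengths of 2.08 Å for C3-C2 and 1.82 Å for C8-B7 at the transition state. For scale, the ends of the path have C8-B7 at 1.64 Å at the reactant end of the path and C3-C2 at 1.54 Å at the product end of the path.

Now progress. By bond order is meant the Wiberg bond order in the IAO basis, by charge the IAO charge, at B3LYP-D3(BJ)/def2-SVP. The saddle point carries a bond order of 0.45 for C3-C2 at the transition state and a bond order of 0.58 for C8-B7. In the calculation, C3-C2 stands at 43% of its change in bond order, and C8-B7 stands at 31% of its change in bond order. The two forming and breaking bonds have made 37% of their change in bond order on average. What about the bonds inside the allyl group and at N4? That structure has a bond order of 1.31 for C5-C8, a bond order of 1.47 for C3-C5 and a bond order of 1.41 for N4-C2.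

Does charge collect on either joining carbon? C2 shows a charge of -0.06 e on C2 at the reactant end of the path and a charge of -0.09 e on C2 at the transition state. Its partner shows a charge of -0.33 e on C3 at the reactant end of the path and a charge of -0.31 e on C3 at the transition state.

Where between reactant and product does this structure lie? The saddle point is early, and along the path the bonds change in one stage.

Energies next: here the level is PBE0-D3(BJ)/def2-SVP//B3LYP-D3(BJ)/def2-SVP in the gas phase, energies are told in electronic energy and a barrier is measured from the reactant at its lowest located minimum, save where something else is named. How high is the step? The calculation gives a barrier of 3.8 kcal/mol in electronic energy above the reactant at its lowest located minimum at PBE0-D3(BJ)/def2-SVP//B3LYP-D3(BJ)/def2-SVP in the gas phase. And where does it end? The step closes with a reaction energy of -23.9 kcal/mol in electronic energy between the reactant and the product, each at its lowest located minimum at PBE0-D3(BJ)/def2-SVP//B3LYP-D3(BJ)/def2-SVP in the gas phase.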